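Which bonds are made and broken in `COB(OC)[C:1]1=[CH:7][C@@H:2]2[C:9](C(F)(F)F)=[CH:3][C@H:11]1[C:6](=O)[O:8]2>>O=[C:6]=[O:8].COB(OC)[c:1]1[cH:11][cH:3][c:9](C(F)(F)F)[cH:2][cH:7]1`, and how high is the barrier?

The step drawn here, read from left to right, is a retro-Diels-Alder loss of carbon dioxide from the bicyclic adduct of a 2-pyrone and an alkyne.

Two bonds have to break, C11-C6 and C2-O8, and no new bond forms between atoms that are apart in the reactant. Let us see where those two bonds sit. The reactant is a bicycle with C2 and C11 as its bridgeheads, and three bridges of two atoms each join them: C1 and C7, C3 and C9, C6 and O8. Any two of these bridges, with the bridgeheads, make a six-membered ring. The all-carbon ring runs through C1, C7, C2, C9, C3 and C11, and it has two double bonds as drawn, C1-C7 and C3-C9. The third bridge is an ester group: C6 carries a carbonyl oxygen, which has no label, and is singly bonded to O8 and to C11.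

Now the substituents. C2 carries one hydrogen and is bonded to C7, C9 and O8. C11 carries one hydrogen and is bonded to C1, C3 and C6. C1, next to C11, bears the dimethoxyboryl group. C9, next to C2, bears the trifluoromethyl group. C3 and C7 carry one hydrogen each.

When C11-C6 and C2-O8 break, the third bridge is released from the bicycle, and O8-C6 rises to a double bond. C6 now has two double bonds to oxygen, in carbon dioxide. In the carbon ring, C11-C3, C11-C1, C9-C2 and C2-C7 gain double-bond character, while C3-C9 and C1-C7 give up some of theirs. What is new in the second product is a benzene ring, with the dimethoxyboryl group and the trifluoromethyl group para to each other.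

B3LYP-D3(BJ)/def2-SVP for energies, geometries and harmonic frequencies alike, an ideal gas at 298.15 K and 1 atm; in this class one molecule passes through the saddle point, and barriers count from the reactant at its lowest located minimum. Added here are the changes in zero-point energy and thermal enthalpy and the entropy term, which is minus the temperature times the change in entropy. 16.3 kcal/mol in electronic energy, 14.2 kcal/mol in free energy: a correction of -2.1 kcal/mol. The entropy term alone comes to -0.4 kcal/mol: a single molecule keeps its translation and nearly all its rotation on the way to the saddle point. Four in five of 163 counted reactions of the class show a correction from -2.2 kcal/mol to -1.5 kcal/mol, median -1.9 kcal/mol; here it lies inside that range. Taking 1.9 kcal/mol off the electronic barrier of each of these reactions gave the one in free energy to within 0.4 kcal/mol in at least four cases in five: the margin to keep. Here: 16.3 kcal/mol less 1.9 kcal/mol leaves 14.4 kcal/mol, against 14.2 kcal/mol computed: 0.2 kcal/mol apart, inside the margin.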